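The bonds lead in this ring-forming step at gold: `[Au+:2]<-1(<-[P:4](c2ccccc2)(c2ccccc2)c2ccccc2)<-[C:8](c2c(c([O:1]C3=C(C(c4ccccc4C3=[O:6])=O)Cl)cc(C)c2)[NH2:7])#[C:3]1C>>[Au:2]([C:8]1c2cc(cc(c2[NH2+:7][C:3]=1C)[O:1]C1C(c2c(C(C=1Cl)=O)cccc2)=[O:6])C)<-[P:4](c1ccccc1)(c1ccccc1)c1ccccc1`. As the drawing has it, C3-N7 forms, and Au2-C3 breaks. Coordinates and energies are those of a neural network potential, OrbMol v2. At the start, Au2 sits side-on on the alkyne C8-C3, with a methyl group on C3 and an aryl ring on C8. The ligands of Au2 at the start include triphenylphosphine. That aryl ring bears the amino nitrogen N7 on the carbon next to the one carrying C8. The neighbouring ring carbon carries the ether oxygen O1, which leads to a chlorinated naphthoquinone with its carbonyl oxygen O6, and a methyl group sits further round the aryl ring. What happens here is the attack of an ortho heteroatom on an aryl alkyne bound to gold. At the end, C8, C3, N7 and a pair of aryl carbons make up a five-membered ring, Au2 sits on C8 alone, and N7 keeps both its hydrogens, H7 among them. The system is a singly charged cation, treated without a counterion.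

The drawing leaves several matters open. How far has N7 travelled toward C3 by the transition state? Does Au2 still sit on both alkyne carbons there, or has it moved over to C8? Which oxygen, O1 or O6, sits nearest H7 at each point? What does the step cost, and where does it end?

The ring-forming pair comes first. At the saddle point C3-N7 is 2.37 Å, in the second minimum 1.51 Å. The metal comes next. At the transition state Au2-C3 measures 2.72 Å; it is 2.28 Å in the first minimum and 3.07 Å in the second minimum. At the transition state Au2-C8 reads 2.12 Å; it is 2.26 Å in the first minimum and 2.06 Å in the second minimum. At the transition state the angle Au2-C8-C3 comes to 105°; it is 75° in the first minimum and 128° in the second minimum. The angle P4-Au2-C8 is 172° at the transition state and 177° in the second minimum. In the first minimum Au2-P4 is 2.30 Å, at the transition state 2.30 Å, in the second minimum 2.31 Å. The alkyne carbons follow. At the saddle point C8-C3 stands at 1.25 Å; it is 1.23 Å in the first minimum and 1.34 Å in the second minimum. The hydrogen H7 comes last. H7···O1 moves from 2.2 Å in the first minimum to 2.7 Å at the transition state and to 2.8 Å in the second minimum. H7···O6 moves from 3.9 Å in the first minimum to 2.2 Å in the transition state and to 1.8 Å in the second minimum.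

OrbMol v2 imitates ωB97M-V/def2-TZVPD; a small network trained at this level on similar steps corrected its electronic energies. Zero-point energy is left out of the electronic energies. The scale is gas-phase electronic energy, from the starting form, if nothing else is said. The path crosses a saddle point 9.6 kcal/mol above the start in electronic energy. The barrier rests on one starting conformer. The end lies 15.8 kcal/mol below the start in electronic energy. The second minimum faces 25.4 kcal/mol in electronic energy for the reverse step. Thermal terms were taken from the uncorrected potential. The step carries a free energy barrier of 10.4 kcal/mol at 298 K and one atmosphere (low modes treated after Grimme). In free energy at 298 K the end lies at -10.8 kcal/mol against the start.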